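How high is the climb in this step? I write it down: `C[C@@:4]1(c2ccc([N+](=O)[O-])cc2)[CH:5]=[CH:1][O:7]1>>C/[C:4](c1ccc([N+](=O)[O-])cc1)=[CH:5]/[CH:1]=[O:7]`.

As drawn, from left to right, this step is a four-electron ring opening of a 2H-oxete.

I read the left side. It holds a four-membered ring of one oxygen and three carbons. On the right side that ring is gone and an open chain stands in its place. C4 carries a methyl group and a para-nitrophenyl group. C5 and C1 carry one hydrogen each. O7 bridges C1 and C4. Now the bond changes, one at a time. O7-C4 breaks. O7-C1 rises to a double bond. C5-C4 rises to a double bond. C1-C5 drops to a single bond. That makes one break and three changes of order, with no new bond between separate atoms.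

Two things are open for me. How far has the breaking bond stretched at the saddle point? And how far have the other three bonds moved with it? I take the stretch now. The optimised structures have O7-C4 measuring 1.48 Å at the reactant end of the path, then O7-C4 measuring 2.06 Å at the transition state.

On to the second question. For how far each bond has come, the bond orders are of Wiberg's kind, in the IAO basis and the charges are IAO charges, at B3LYP-D3(BJ)/def2-SVP. The saddle point shows a bond order of 0.42 for O7-C4 at the transition state and a bond order of 1.37 for O7-C1. Beside them stand a bond order of 1.16 for C5-C4 and a bond order of 1.54 for C1-C5. O7-C4 has made 57% of its change in bond order. Where between the two ends does that place it? The transition state is central.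

Which way does the charge run while the ring opens? Does O7 take it up? I read -0.38 e on O7 at the reactant end of the path, then -0.45 e on O7 at the transition state. At the other end of the bond I read 0.25 e on C4 at the reactant end of the path, then 0.25 e on C4 at the transition state.

Is there anything on the way between the two ends? The path runs in one stage, and the saddle point has a single imaginary frequency of 540i cm-1.

Before I put a height on it, I fix the terms: unless something else is named, an energy here is an electronic energy at ωB97M-V/def2-TZVP on geometries from B3LYP-D3(BJ)/def2-SVP in the gas phase, and a barrier is counted from the minimum at the reactant end of the path. The climb I asked about comes out as a 26.9 kcal/mol barrier in electronic energy above the minimum at the reactant end of the path at ωB97M-V/def2-TZVP//B3LYP-D3(BJ)/def2-SVP in the gas phase.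

What happens with a continuum around the molecule? Going from the gas phase to a conductor-like polarizable continuum model of acetonitrile at B3LYP-D3(BJ)/def2-SVP, in electronic energy, lowers the barrier, counted from the reactant at its lowest located minimum, by 1.9 kcal/mol.

Where does the step end? The calculation arrives at a reaction energy in electronic energy between the minima at the two ends of the path at ωB97M-V/def2-TZVP//B3LYP-D3(BJ)/def2-SVP in the gas phase that comes to -20.7 kcal/mol.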